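What can a forecaster see before any calculation, and what not? It sees the structures and the bonds that change, and it sees no energy, no length and no charge. The step is drawn as `FC(F)[CH2:7][OH:5].FC(F)(F)[C:2](c1ccccn1)=[O:3]>>FC(F)[CH:7]=[O:5].FC(F)(F)[C@@H:2](c1ccccn1)[OH:3]`. The step drawn here, read from left to right, is an uncatalysed transfer of two hydrogens from an alcohol to a carbonyl group. Partner A is `[OH:5][CH2:7]C(F)F`, which bears H5, O5, C7 and H7, and partner B is `[O:3]=[C:2](c1ccccn1)C(F)(F)F`, which bears C2 and O3.

What do the drawings themselves say? In partner A, C7 carries O5, H7 and a difluoromethyl group, and H5 sits on O5. In partner B, C2 carries a trifluoromethyl group and a pyridine ring and is double-bonded to O3. H7-C2 and H5-O3 form, while H7-C7 and O5-H5 break. C7-O5 rises to a double bond, and C2-O3 drops to a single bond.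

From this much, what could be foretold? The forecaster reasoned that no metal or base would relay anything here. It reasoned that the whole cost of these changes should be paid in one transition state. The forecaster expected the trifluoromethyl group and the pyridine ring to make C2 an excellent hydride acceptor. It expected the difluoromethyl group to make H7 harder to remove from C7. The forecaster thought that these two effects should partly cancel. It concluded that the barrier should stay below what an unactivated pair would need. The forecaster expected partner B to be the more activated of the two. It reasoned that H7-C7 should be stretched yet stay shorter than H7-C2 at the transition state. The forecaster concluded that the transition state should be central.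

The first thing to ask for is the height of the climb, and that needs a frame. Here the level is ωB97M-V/def2-TZVP//B3LYP-D3(BJ)/def2-SVP in the gas phase, energies are told in free energy (low modes after Grimme, 1 M) and a barrier is measured from the complex of the two partners, save where something else is named. How is the cost shared between the two molecules? The 53.8 kcal/mol of electronic energy to distort partner A, the 15.2 kcal/mol of electronic energy to distort partner B and the electronic interaction energy of -47.9 kcal/mol between them add up to the barrier of 21.1 kcal/mol in electronic energy above the separated molecules at B3LYP-D3(BJ)/def2-SVP in the gas phase. The height to judge comes to a 35.1 kcal/mol barrier at ωB97M-V/def2-TZVP//B3LYP-D3(BJ)/def2-SVP in the gas phase, in free energy (low modes after Grimme, 1 M), above the complex of the two partners. The blind forecast of 33.0 kcal/mol for the barrier in free energy (low modes after Grimme, 1 M) above the complex of the two partners at ωB97M-V/def2-TZVP//B3LYP-D3(BJ)/def2-SVP in the gas phase turned out 2.1 kcal/mol too low.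

Which way does electron density pass between the partners? The gap from the HOMO of partner B to the LUMO of partner A at B3LYP-D3(BJ)/def2-SVP, 8.9 eV, is larger than the gap from the HOMO of partner A to the LUMO of partner B at B3LYP-D3(BJ)/def2-SVP, 5.2 eV. One definition is needed next: by bond order is meant the Wiberg bond order in the IAO basis, by charge the IAO charge, at B3LYP-D3(BJ)/def2-SVP. In the calculation, partner A has given up 0.20 e of charge at the transition state, and partner B has taken up 0.20 e of charge at the transition state. Atom by atom, C7 has -0.06 e on C7 at the reactant end of the path and then 0.10 e on C7 at the transition state. C2 has 0.34 e on C2 at the reactant end of the path and then 0.21 e on C2 at the transition state.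

Now the geometry, bond by bond. The path opens with H7-C7 at 1.11 Å at the reactant end of the path, and the saddle point has H7-C7 at 1.33 Å at the transition state. The forecast of 1.32 Å for H7-C7 turned out 0.01 Å too short, which counts as a hit. For the carbon receiving H7, the optimised structure has H7-C2 at 1.36 Å. The forecast of 1.42 Å for H7-C2 turned out 0.06 Å too long, which counts as a hit. What of the other hydrogen? The saddle point holds H5 with O5-H5 at 1.23 Å and H5-O3 at 1.15 Å.

Lengths alone leave one question open: how far has each bond come? H7-C2 stands at 48% of its change in bond order, and H7-C7 stands at 50% of its change in bond order. H5-O3 stands at 56% of its change in bond order, and O5-H5 stands at 55% of its change in bond order. Does the path pause anywhere? Along the path the bonds change in one stage. Across all four bonds, the four forming and breaking bonds have made 52% of their change in bond order on average at the transition state. The blind forecast that the transition state would be central holds: this is a central transition state.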